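`[F:5][C:8][Cl:1].C[SiH:3](C)C`

C8 carries a fluorine, F5, and a chlorine, Cl1, and has no other bond. Si3 carries three methyl groups and the hydrogen H3. The step as drawn is `[F:5][C:8][Cl:1].C[SiH:3](C)C>>C[Si:3](C)(C)[C@@H:8]([F:5])[Cl:1]`. The step drawn here, read from left to right, is an insertion of a singlet carbene into the Si-H bond of a hydrosilane. C8-Si3 forms, C8-H3 forms, and Si3-H3 breaks, so C8 ends with four bonds.

How easy should this insertion be? The forecaster pictured a somewhat hydridic hydrogen on a soft, polarizable silicon. It reasoned that such a bond would match an electrophilic carbene well. It expected the three methyl groups to push electron density toward the bond under attack. The forecaster thought that fluorine on C8 would raise the barrier above that of a carbene with two chlorines because it would stabilise the carbene strongly. It expected a fast insertion all the same.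

What should the whole step release? The forecaster reasoned that a carbon-hydrogen bond and a carbon-silicon bond would form while one weaker silicon-hydrogen bond would break. It expected the carbene to lose the stabilisation given by its halogens. It judged the balance to be downhill.

How high is the barrier, then? Energies are given in electronic energy at ωB97M-V/def2-TZVP//B3LYP-D3(BJ)/def2-SVP in the gas phase, unless something else is named, and a barrier is counted from the separated molecules. The calculation gives a barrier in electronic energy above the separated molecules at ωB97M-V/def2-TZVP//B3LYP-D3(BJ)/def2-SVP in the gas phase that comes to 4.4 kcal/mol. The blind forecast of 7.0 kcal/mol for the barrier in electronic energy above the separated molecules at ωB97M-V/def2-TZVP//B3LYP-D3(BJ)/def2-SVP in the gas phase lies 2.6 kcal/mol over the calculated value.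

Does that number depend on the kind of energy? The first correction brings a barrier in electronic energy with zero-point energy above the separated molecules at ωB97M-V/def2-TZVP//B3LYP-D3(BJ)/def2-SVP in the gas phase that comes to 5.1 kcal/mol. The enthalpy of activation is the heat content of the saddle point minus that of the starting point. For this step the saddle point stands at a barrier in enthalpy above the separated molecules at ωB97M-V/def2-TZVP//B3LYP-D3(BJ)/def2-SVP in the gas phase that comes to 4.7 kcal/mol. Next in line is a barrier in free energy (harmonic, 1 atm) above the separated molecules at ωB97M-V/def2-TZVP//B3LYP-D3(BJ)/def2-SVP in the gas phase that comes to 15.9 kcal/mol. Another treatment of the vibrations leads to a barrier in free energy (low modes after Grimme, 1 atm) above the separated molecules at ωB97M-V/def2-TZVP//B3LYP-D3(BJ)/def2-SVP in the gas phase that comes to 16.5 kcal/mol. A change of standard state leads to a barrier in free energy (harmonic, 1 M) above the separated molecules at ωB97M-V/def2-TZVP//B3LYP-D3(BJ)/def2-SVP in the gas phase that comes to 14.0 kcal/mol. The same change, applied to the other treatment, leads to a barrier in free energy (low modes after Grimme, 1 M) above the separated molecules at ωB97M-V/def2-TZVP//B3LYP-D3(BJ)/def2-SVP in the gas phase that comes to 14.6 kcal/mol.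

Does the starting point of the count matter? The two partners form a complex at the reactant end of the path, and this minimum is a zero of its own. Counted from there, the saddle point stands at a barrier in electronic energy above the complex of the two partners at ωB97M-V/def2-TZVP//B3LYP-D3(BJ)/def2-SVP in the gas phase that comes to 7.0 kcal/mol. The same zero also carries a barrier in free energy (low modes after Grimme, 1 atm) above the complex of the two partners at ωB97M-V/def2-TZVP//B3LYP-D3(BJ)/def2-SVP in the gas phase that comes to 8.5 kcal/mol.

Where does the step lead? It leads to `C[Si](C)(C)[C@@H](F)Cl`. The path ends with a reaction energy of -69.7 kcal/mol in electronic energy between the minima at the two ends of the path at ωB97M-V/def2-TZVP//B3LYP-D3(BJ)/def2-SVP in the gas phase. The path also has a reaction energy of -70.8 kcal/mol in electronic energy between the minima at the two ends of the path at B3LYP-D3(BJ)/def2-SVP in the gas phase. The step shows a reaction energy of -72.3 kcal/mol in electronic energy between the separate, relaxed molecules of the two sides at ωB97M-V/def2-TZVP//B3LYP-D3(BJ)/def2-SVP in the gas phase. As to the whole step, the blind forecast of -72.0 kcal/mol for the reaction energy in electronic energy between the separate, relaxed molecules of the two sides at ωB97M-V/def2-TZVP//B3LYP-D3(BJ)/def2-SVP in the gas phase lies 0.3 kcal/mol over the calculated value and counts as a hit.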